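`C[S:4][O:2][C:5]1([C:1]#[C:3]C2CC2)CCC1`

Start with what sits where. C5 is a carbon of a cyclobutane, and it carries O2 and the alkyne carbon C1. O2 is bonded on to S4, and S4 bears a methyl group. At the other end of the triple bond, C3 carries a cyclopropyl group.

The reaction as drawn: `C[S:4][O:2][C:5]1([C:1]#[C:3]C2CC2)CCC1>>C[S@@:4](=[O:2])[C:3](C1CC1)=[C:1]=[C:5]1CCC1`.

The step drawn here, read from left to right, is a [2,3]-sigmatropic rearrangement of a propargylic sulfenate to an allenyl sulfoxide.

Reading the drawing: C3-S4 forms and C5-O2 breaks. O2-S4 rises to a double bond, C1-C5 rises to a double bond, and C3-C1 drops from triple to double. The reacting atoms S4, O2, C5, C1 and C3 form a ring of five atoms at the transition state. In the product, C5 is the end of the allene and still belongs to the cyclobutane.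

What would one predict from the drawing alone? The forecaster reasoned that the bond from O2 to the fully substituted C5 should let go readily. It thought the two ring carbons would stabilize partial positive character at C5. It expected the cyclopropyl group to help as a mild donor at the end where sulfur attaches. The new exocyclic double bond on the ring was expected to cost something in the transition state. The forecaster concluded that the helping features should outweigh that cost.

On the energy of the whole step, the forecaster judged that the strong sulfoxide double bond should be the main term. It expected the change from alkyne to allene to be roughly neutral. It expected the exocyclic double bond to take back only part of the gain. It concluded that the step should run clearly downhill.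

Now the height of the climb. Here the level is ωB97M-V/def2-TZVP//B3LYP-D3(BJ)/def2-SVP in the gas phase, energies are told in electronic energy and a barrier is measured from the reactant at its lowest located minimum, save where something else is named. For this step the calculation gives a barrier of 24.8 kcal/mol at ωB97M-V/def2-TZVP//B3LYP-D3(BJ)/def2-SVP in the gas phase, in electronic energy, above the reactant at its lowest located minimum. The blind forecast of 17.0 kcal/mol for the barrier in electronic energy above the reactant at its lowest located minimum at ωB97M-V/def2-TZVP//B3LYP-D3(BJ)/def2-SVP in the gas phase was 7.8 kcal/mol too low.

The path also has a starting point of its own, and counting from there yields a barrier of 24.8 kcal/mol at ωB97M-V/def2-TZVP//B3LYP-D3(BJ)/def2-SVP in the gas phase, in electronic energy, above the minimum at the reactant end of the path.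

Next the level, with the geometries left untouched. The barrier in electronic energy above the reactant at its lowest located minimum in the gas phase, always with the saddle point and the minima on both sides as optimised at B3LYP-D3(BJ)/def2-SVP, comes to 22.7 kcal/mol at B3LYP-D3(BJ)/def2-SVP, 23.7 kcal/mol at B3LYP/6-31G(d), 21.6 kcal/mol at B3LYP-D3(BJ)/6-31G(d), 27.0 kcal/mol at ωB97X-D/6-311+G(d,p) and 24.8 kcal/mol at ωB97M-V/def2-TZVP. Now the shifts, one by one. From B3LYP-D3(BJ)/def2-SVP to B3LYP/6-31G(d)//B3LYP-D3(BJ)/def2-SVP the barrier, counted from the reactant at its lowest located minimum, moves by 1.0 kcal/mol: the two values count as about the same; both barriers are in electronic energy in the gas phase. Next on my list, from B3LYP-D3(BJ)/def2-SVP to B3LYP-D3(BJ)/6-31G(d)//B3LYP-D3(BJ)/def2-SVP the barrier, counted from the reactant at its lowest located minimum, falls by 1.1 kcal/mol; both barriers are in electronic energy in the gas phase. Last of the three, from B3LYP-D3(BJ)/def2-SVP to ωB97X-D/6-311+G(d,p)//B3LYP-D3(BJ)/def2-SVP the barrier, counted from the reactant at its lowest located minimum, rises by 4.3 kcal/mol; both barriers are in electronic energy in the gas phase.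

That leaves where the step leads. The step has a reaction energy of 2.2 kcal/mol at ωB97M-V/def2-TZVP//B3LYP-D3(BJ)/def2-SVP in the gas phase, in electronic energy, between the reactant and the product, each at its lowest located minimum. The blind forecast of -20.0 kcal/mol for the reaction energy in electronic energy between the reactant and the product, each at its lowest located minimum at ωB97M-V/def2-TZVP//B3LYP-D3(BJ)/def2-SVP in the gas phase was 22.2 kcal/mol too low. The path ends show a reaction energy of 2.4 kcal/mol at ωB97M-V/def2-TZVP//B3LYP-D3(BJ)/def2-SVP in the gas phase, in electronic energy, between the minima at the two ends of the path. Those ends also show a reaction energy of 10.3 kcal/mol at B3LYP-D3(BJ)/def2-SVP in the gas phase, in electronic energy, between the minima at the two ends of the path. By experiment this kind of rearrangement runs downhill, even where a calculation makes it uphill: in solution, propargylic sulfenates as a rule turn wholly into the allenyl sulfoxides.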